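`N[CH2:5][N:3](O)[CH:1](N)[NH2:6]`

The question is what barrier this step has in two kinds of calculation, where it stands among the steps of its class, and what to allow for on a next step of that class. C5 is a methylene carbon with an amino group; C1 is a methine carbon with two amino groups, one of them N6; N3, bound to both carbons, bears a hydroxyl group. The step as drawn is `N[CH2:5][N:3](O)[CH:1](N)[NH2:6]>>N/[CH:1]=[N:3]/O.N[CH2:5][NH2:6]`. What changes in this step is this: a carbon-nitrogen bond forms, two carbon-nitrogen bonds break and a carbon-nitrogen single bond becomes a double bond; the class of this step holds steps that start from one molecule, taken from a public data set and computed anew, that share one pattern of such changes with it. The sorting looks at the changing bonds and at which of them share an atom, at nothing beyond in the molecule; the members hold up to 10 non-hydrogen atoms. The reactant is one open-chain molecule with two carbons and four nitrogens, and its only oxygen stands on N3. C1-N6 breaks and C5-N3 breaks, while C5-N6 forms, so C5 exchanges N3 for N6 as its partner. At the saddle point the reacting atoms C1, N3, C5 and N6 form a ring of four atoms. C1-N3 rises to a double bond in the product `N/[CH:1]=[N:3]/O`, where C1 now bears one amino group and one hydrogen, and N3 bears the hydroxyl group. The second product, `N[CH2:5][NH2:6]`, has C5 bearing two amino groups, N6 now being one of them. Geometries from B3LYP-D3(BJ)/def2-SVP; on them electronic energies in the gas phase, barriers from the minimum at the reactant end of the path. This step's barrier reads 65.0 kcal/mol at B3LYP-D3(BJ)/def2-SVP and 70.8 kcal/mol at ωB97M-V/def2-TZVP, a move by +5.8 kcal/mol. The 162 steps of its class computed alike show +0.1 kcal/mol in the median for that change, eight of ten between -2.4 kcal/mol and +4.5 kcal/mol: this step lies over the upper end of that span. The class's median move is small, +0.1 kcal/mol, so it is the allowance that counts; the barrier at ωB97M-V/def2-TZVP of a next step computed alike is estimated by its barrier at B3LYP-D3(BJ)/def2-SVP with the class's median added, give or take 4.4 kcal/mol: the sum lay that near in eight of ten or more of the steps counted. On this step itself the barrier at B3LYP-D3(BJ)/def2-SVP lies 5.8 kcal/mol from the one at ωB97M-V/def2-TZVP; the median added brings it to 65.1 kcal/mol, 5.7 kcal/mol away: outside the allowance. This step is one of the 162 steps counted.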